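Look at the reactant with me, `COC(=O)[C:7]1=[CH:8][C@H:2]2CC[C@@H:4]1[C:9]2=[O:5]`, and read what sits where. A ketone carbon, C9, carries the oxygen O5 and bridges two ring carbons, C2 and C4. On one side these bridgeheads are linked by a chain of two methylene groups. On the other side they are linked by the alkene carbons C8 and C7, with C8 next to C2 and C7 next to C4. The methyl ester group hangs on C7, so C4 is the bridgehead that has the ester-bearing carbon as its neighbour.

What has to happen? C2-C9 breaks and C4-C9 breaks, and C9 leaves with O5 as carbon monoxide, `[C-]#[O+]`. In the ring that remains, C2-C8 rises to a double bond, C7-C4 rises to a double bond, and C8-C7 drops to a single bond; in the departing carbon monoxide, C9-O5 rises to a triple bond. The organic product is the cyclohexadiene ester `COC(=O)[C:7]1=[CH:4]CC[CH:2]=[CH:8]1`.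

What would you say with the drawings alone? The forecaster reasoned that both bonds to C9 would give way in a single event, with no intermediate on the way. It expected the bridgehead bonds to need a good stretch before the new double bonds could take over, and it guessed a transition state in the middle of the path. For the height of the climb, the forecaster argued that the alkene next to both bridgeheads and the ester on C7 should keep the cost under that of an ordinary carbon-carbon cleavage. On the sequence, the forecaster mistakenly thought that changes at C4 would be passed into the ester directly (a charge or radical can spread into the ester from C2, through the alkene, but not from C4), and on that premise it expected C4-C9 to lengthen somewhat ahead of C2-C9.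

Now walk the path. Two conventions come with us: unless something else is named, an energy here is an electronic energy at B3LYP-D3(BJ)/def2-SVP in the gas phase, and a barrier is counted from the minimum at the reactant end of the path, and the bond orders are of Wiberg's kind, in the IAO basis.

Where is the top, and how do the two bonds to C9 stand there? Watch the bridge: at 50% of the stretch of the path in which the bonds change the electronic energy at B3LYP-D3(BJ)/def2-SVP in the gas phase is 32.0 kcal/mol above the minimum at the reactant end of the path, with C2-C9 at 2.21 Å (bond order 0.34), C4-C9 at 2.00 Å (0.47). As for the saddle point itself, the transition state lies at 51% of the stretch of the path in which the bonds change. On its position, then: the blind forecast that the transition state would be central holds: judged by how far the bond changes have come, the transition state is central.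

How high is that in the end? The path's own level has a 32.0 kcal/mol barrier in electronic energy above the minimum at the reactant end of the path at B3LYP-D3(BJ)/def2-SVP in the gas phase. A second level on the same geometries yields a 35.5 kcal/mol barrier in electronic energy above the minimum at the reactant end of the path at ωB97M-V/def2-TZVP//B3LYP-D3(BJ)/def2-SVP in the gas phase. For the height, the blind forecast of 28.0 kcal/mol for the barrier in electronic energy above the minimum at the reactant end of the path at B3LYP-D3(BJ)/def2-SVP in the gas phase lies 4.0 kcal/mol under the calculated value.

Do the two bridge bonds go one by one? Each has its own marker along the path. C2-C9 reaches half of its change at 40% of the stretch of the path in which the bonds change. C4-C9 reaches half of its change at 50% of that stretch. Turning to the sequence: the blind forecast that C4-C9 would change before C2-C9 along the path has the numbers leaning against it: they put C2-C9 ahead, though not by enough on every measure for a firm call.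

What remains is the product end, where you look at how carbon monoxide stands off from the ring: at 96% of the stretch of the path in which the bonds change the electronic energy at B3LYP-D3(BJ)/def2-SVP in the gas phase is 17.8 kcal/mol above the minimum at the reactant end of the path, with C2-C9 at 2.68 Å (bond order 0.05), C4-C9 at 2.55 Å (0.06). The blind forecast that the path would run in one stage holds: the path runs in one stage.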